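The bonds to break and to make can be read off the drawn reaction: `C1c2c(N(C)C(=O)[C@@H:4]1c1c(cccc1Cl)Cl)nc(nc2N)Nc1ccccc1.c1cccc2c1C(=O)[N:7](C2=O)[O:9]>>N1(C(=O)[C:4](c2c(Cl)cccc2Cl)Cc2c1nc(nc2N)Nc1ccccc1)C.c1ccc2c(C([N:7](C2=O)[OH:9])=O)c1`. C4-H4 breaks and H4-O9 forms.

The drawing shows a hydrogen atom transfer to the phthalimide N-oxyl radical.

Which groups surround the carbon that gives up its hydrogen? In the substrate, C4 carries H4, a carbonyl carbon of the ring, a ring methylene and a phenyl ring with two chlorine atoms. And which atoms stand next to the oxygen that receives it? In the phthalimide oxyl, O9 sits on N7, and N7 is bonded to two carbonyl carbons. In the products, C4 keeps its three other neighbours and O9 carries the former H4.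

How long is the bond to be broken in the reactant? The optimised structure shows C4-H4 at 1.09 Å at the start of the path. Where does the hydrogen stand between carbon and oxygen at the transition state? The calculation locates it with lengths of 1.19 Å for H4-O9 and 1.38 Å for C4-H4 in the transition state. On the product side, O9 holds the former H4 with H4-O9 measuring 0.97 Å at the path's product end.

The oxygen that receives H4 is also bonded to N7, and N7-O9 is drawn single on both sides of the reaction. What length does this bond show in the three structures? The computed values are an N7-O9 distance of 1.25 Å at the path's reactant end, then an N7-O9 distance of 1.32 Å at the saddle and an N7-O9 distance of 1.37 Å at the product end of the path.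

Now for the energies: the zero is the complex of the two partners, in gas-phase electronic energy. The source of both energies and geometries is a neural network potential, OrbMol v2. The potential aims to copy ωB97M-V/def2-TZVPD. A small network trained on like steps at the potential's target DFT level corrected each electronic energy. How high is this step? For the hydrogen transfer as drawn, the computation gives a 28.3 kcal/mol barrier. And where does the step come out? The computed products carry a reaction energy of 7.7 kcal/mol, between the minima at either end, with the products still together as one complex. The barrier is counted from one conformer and arrangement of the partners, and a lower one may exist. Zero-point energy is not part of the electronic energies, and a hydrogen moves in this step.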